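`N#C[C:6]1=[C:7]([N+](=O)[O-])[C@H:1]2O[C@@H:4]1[CH:3]=[CH:2]2`

Groups off the drawing: a cyano group on C6 and a nitro group on C7, with C6 bonded to C4 and C7 bonded to C1, in `N#C[C:6]1=[C:7]([N+](=O)[O-])[C@H:1]2O[C@@H:4]1[CH:3]=[CH:2]2>>N#C[c:6]1[c:7]([N+](=O)[O-])[cH:1]o[cH:4]1.[CH:2]#[CH:3]`. As drawn, from left to right, this step is a retro-Diels-Alder loss of an alkyne from a 7-oxanorbornadiene to a furan.

The bicyclic reactant `N#C[C:6]1=[C:7]([N+](=O)[O-])[C@@H:1]2[CH:2]=[CH:3][C@H:4]1O2` has C1 and C4 as its two bridgehead carbons, each with one hydrogen. Three bridges link them: the ring oxygen, the C2 and C3 pair joined by a double bond, and the C6 and C7 pair joined by a double bond. The nitro group is drawn with a formal plus charge on nitrogen and a formal minus charge on one oxygen. On the product side stand two separate molecules: the furan `N#C[c:6]1[cH:4]o[cH:1][c:7]1[N+](=O)[O-]`, a five-membered ring of C1, C7, C6, C4 and the oxygen, and the alkyne `[CH:2]#[CH:3]`, made of C2 and C3 with one hydrogen each. Two bonds break, C1-C2 and C4-C3. No bond is new between atoms that were apart in the reactant. With the furan written in alternating bonds, C1-C7 rises to a double bond, C6-C4 rises to a double bond and C7-C6 drops to a single bond. C3-C2, double in the reactant, is triple in the alkyne.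

Electronic energies in the gas phase are used throughout; the geometries come from B3LYP-D3(BJ)/def2-SVP and stay the same at both levels; a reaction energy is the difference between the separate, relaxed molecules of the two sides. This step's reaction energy reads 13.4 kcal/mol at M06-2X/def2-TZVP and 17.4 kcal/mol at ωB97M-V/def2-TZVP: the reaction energy shifts by +4.0 kcal/mol. Over 242 counted steps of this class, the median shift is +4.5 kcal/mol and eight of ten fall between +3.7 kcal/mol and +5.5 kcal/mol; this step, one of those counted, lies inside that span. For a further step of this class, add 4.5 kcal/mol to the value at M06-2X/def2-TZVP, and the result estimates its reaction energy at ωB97M-V/def2-TZVP, give or take 1.0 kcal/mol (how far the span above reaches from its median); the margin is on the shift between the two levels alone, not on how accurate either level is. This step by the rule: 13.4 kcal/mol plus 4.5 kcal/mol comes to 17.9 kcal/mol; at ωB97M-V/def2-TZVP the calculation gives 17.4 kcal/mol; 0.5 kcal/mol apart, inside the margin.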